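The diene `F/[CH:8]=[CH:1]/[CH:4]=[CH2:3]` carries a fluorine atom on C8 and ends in a methylene carbon, C3. The aldehyde `N#Cc1cccc([CH:9]=[O:6])c1` carries a 3-cyanophenyl group on its carbonyl carbon C9, and the aldehyde `COC(OC)[CH:9]=[O:6]` carries a dimethoxymethyl group at the same place. For the 3-cyanophenyl member the reaction is drawn as `F/[CH:8]=[CH:1]/[CH:4]=[CH2:3].N#Cc1cccc([CH:9]=[O:6])c1>>N#Cc1cccc([C@H:9]2[CH2:3][CH:4]=[CH:1][C@H:8](F)[O:6]2)c1`. Two bonds form, C3-C9 and C8-O6, and a six-membered ring containing O6 closes. In the same step C4-C1 rises to a double bond, while C3-C4, C1-C8 and C9-O6 each drop to a single bond. The varied group thus stands directly on C9, an atom that gains a bond, and the diene is the same in both reactions.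

The forecaster reasoned that C3 would be the nucleophilic end of the diene and C9 the electrophilic site. It reasoned that the rate would depend on how low the carbonyl acceptor orbital would lie. The forecaster thought that conjugation with the ring and the pull of the cyano group would lower that orbital markedly. The forecaster judged that the dimethoxymethyl group would withdraw electrons only through one saturated carbon and would leave the orbital relatively high. The forecaster concluded that the 3-cyanophenyl member should have the lower barrier by a moderate margin.

The level is ωB97M-V/def2-TZVP//B3LYP-D3(BJ)/def2-SVP in the gas phase, the energies are given in electronic energy and a barrier is counted from the separated molecules, unless something else is named. The members are compared by their exo transition states, and the endo ones are left out. The blind forecast that the 3-cyanophenyl member would have the lower barrier does not hold: the barrier in electronic energy above the separated molecules at ωB97M-V/def2-TZVP//B3LYP-D3(BJ)/def2-SVP in the gas phase for the 3-cyanophenyl member, 22.6 kcal/mol, is higher than that for the dimethoxymethyl member, 17.8 kcal/mol. The barrier in electronic energy above the separated molecules at ωB97M-V/def2-TZVP//B3LYP-D3(BJ)/def2-SVP in the gas phase of the dimethoxymethyl member lies 4.8 kcal/mol below that of the 3-cyanophenyl member. On the size of that gap, the blind forecast of 2.0 kcal/mol for the gap by which the 3-cyanophenyl member would lie below the other, both barriers taken in electronic energy above the separated molecules at ωB97M-V/def2-TZVP//B3LYP-D3(BJ)/def2-SVP in the gas phase, came out 6.8 kcal/mol too large.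

What the group on C9 does at the transition state is read from the forming bonds. Bond orders are Wiberg bond orders in the IAO basis, at B3LYP-D3(BJ)/def2-SVP. The transition state is early in both members. The group stands on C9. The next bond to ask about is C3-C9. C3-C9 at the transition state of the dimethoxymethyl member, 2.06 Å, is shorter than that bond at the transition state of the 3-cyanophenyl member, 2.11 Å, and the share of its change in bond order that C3-C9 has made at the transition state of the 3-cyanophenyl member, 44%, and that at the transition state of the dimethoxymethyl member, 45%, are about the same. The partner bond C8-O6 closes at the carbonyl oxygen, the atom bonded to C9. C8-O6 at the transition state of the 3-cyanophenyl member, 1.97 Å, is shorter than that bond at the transition state of the dimethoxymethyl member, 2.07 Å, and the share of its change in bond order that C8-O6 has made at the transition state of the 3-cyanophenyl member, 35%, is larger than that at the transition state of the dimethoxymethyl member, 29%. Within one member, the two bonds can also be set side by side. At the transition state of the dimethoxymethyl member, C3-C9 is further along than C8-O6.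

Beyond the saddle point the ring is closed, and the step ends at the product. The reaction energy in electronic energy between the separate, relaxed molecules of the two sides at ωB97M-V/def2-TZVP//B3LYP-D3(BJ)/def2-SVP in the gas phase for the dimethoxymethyl member, -40.4 kcal/mol, is lower than that for the 3-cyanophenyl member, -34.2 kcal/mol. Each member also has a second barrier figure: the barrier in electronic energy above the separated molecules at B3LYP-D3(BJ)/def2-SVP in the gas phase for the dimethoxymethyl member, 11.5 kcal/mol, is lower than that for the 3-cyanophenyl member, 17.7 kcal/mol.

Does the C8-O6 distance at the transition state go along with the barrier here?

In this pair the lower barrier in electronic energy above the separated molecules at ωB97M-V/def2-TZVP//B3LYP-D3(BJ)/def2-SVP in the gas phase goes with the longer C8-O6 distance at the transition state.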